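`c1(cccc(NC(N(c2[c:9]cc(C(OC)=O)cc2CN2CCC(Cc3ccc(F)cc3)CC2)C[CH:8]=[CH2:2])=O)c1)C#N`

How far apart are C8 and C9 at the transition state of this step, and how high does that saddle point lie?

The step as drawn is `c1(cccc(NC(N(c2[c:9]cc(C(OC)=O)cc2CN2CCC(Cc3ccc(F)cc3)CC2)C[CH:8]=[CH2:2])=O)c1)C#N>>c12c(CN3CCC(Cc4ccc(cc4)F)CC3)cc(c[c:9]1[C@H:8](CN2C(Nc1cc(C#N)ccc1)=O)[CH2:2])C(OC)=O`. What happens here is a closure of a five-membered ring by an aryl radical onto an allyl group.

Which bonds change? One bond forms: C8-C9 joins the radical carbon of the benzene ring to the inner carbon of the allyl double bond. Nothing breaks in the drawing. C2-C8 becomes single, and in the product the radical sits on the methylene end, C2.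

What stands around the reacting atoms? C9 is bonded to the ring carbon that bears the nitrogen. That nitrogen carries the allyl group and a carbonyl group, whose second nitrogen bears a cyanophenyl ring. On the other side of the nitrogen-bearing carbon, a methylene links the benzene ring to a piperidine ring, and the ester group stands on the same benzene ring. What do these surroundings leave open? The drawing gives neither the distance at the saddle point nor the height of the barrier.

So what do the two bonds look like at the transition state? The calculation returns C8-C9 measuring 2.31 Å in the transition structure and C2-C8 at 1.35 Å at the transition state. The allyl double bond of the reactant shows C2-C8 of length 1.32 Å at the start of the path. The closed ring shows C8-C9 at 1.52 Å at the path's product end and C2-C8 at 1.49 Å at the path's product end.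

What does this saddle point cost, and where does the step finish? For the energies, barriers count from the minimum at the start of the path, in gas-phase free energy (298 K, 1 atm, low modes after Grimme). OrbMol v2 (a neural network potential) provided the energies and geometries. This step has a 5.2 kcal/mol barrier. It also has a -32.3 kcal/mol reaction energy from one end of the path to the other. The path started from one starting conformer. The potential stands in for ωB97M-V with def2-TZVPD.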